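`COC(=O)[C:8]1=[C:4](c2ccco2)[CH2:5][O:2][C:3](=O)[CH2:6]1`

Two bonds have to be broken here: C6-C3 breaks and C5-O2 breaks. Nothing has to be made between atoms that start out unbonded. The remaining changes are a reshuffling of bond orders: C6-C8 rises to a double bond, C4-C5 rises to a double bond, O2-C3 rises to a double bond, and C8-C4 drops to a single bond. Written out with its labels, the whole reaction is `COC(=O)[C:8]1=[C:4](c2ccco2)[CH2:5][O:2][C:3](=O)[CH2:6]1>>COC(=O)[C:8]([C:4](c1ccco1)=[CH2:5])=[CH2:6].O=[C:3]=[O:2]`.

The starting material, `COC(=O)C1=C(c2ccco2)COC(=O)C1`, is a cyclic ester with six atoms in its ring, five carbons and one oxygen. With labels it reads `COC(=O)[C:8]1=[C:4](c2ccco2)[CH2:5][O:2][C:3](=O)[CH2:6]1`. The ring runs C8, C4, C5, O2, C3, C6 and back to C8. C8 and C4 are the two alkene carbons of the ring, C5 and C6 are its two methylene carbons, C3 is the carbonyl carbon, and O2 is the ring oxygen. C8 bears a methyl ester, and C4 bears a furan ring, attached through the furan carbon beside the furan oxygen. So both alkene carbons carry a group, and each methylene carbon sits next to one of them.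

The one molecule gives two. One is carbon dioxide, `O=[C:3]=[O:2]`, made up of C3, O2 and the carbonyl oxygen that C3 already carries. The other is the diene `C=C(C(=C)c1ccco1)C(=O)OC`, labelled `COC(=O)[C:8]([C:4](c1ccco1)=[CH2:5])=[CH2:6]`, with a chain of four carbons running C6, C8, C4, C5. C6 and C5 are its two methylene ends, and each keeps its two hydrogens. The methyl ester stays on C8 and the furan ring stays on C4, so the two groups end up on the two inner carbons of the diene. Both groups come through unchanged as drawn.

This reaction's class has a card, which rests on 38 reactions of our own computing; each is, as drawn, a retro-hetero-Diels-Alder loss of carbon dioxide from a 3,6-dihydro-2-pyranone to a diene, and has a path that joins its two ends; all of them start from a 3,6-dihydro-2-pyranone with groups at positions 4 and 5, and have an aryl or hetaryl group as their varied group; this reaction, of which the same holds, is not among them. Energies are electronic energies at ωB97M-V/def2-TZVP//B3LYP-D3(BJ)/def2-SVP in the gas phase; a barrier counts from the minimum at the reactant end of the path. The card's median barrier, 44.5 kcal/mol, serves as the estimate for this reaction; eight of ten of the card's barriers lie between 43.0 kcal/mol and 48.5 kcal/mol. With each member left out in turn, the median of the others misses its barrier by 1.7 kcal/mol on the mean and comes within two kcal/mol for 71% of them. For this reaction the calculation gives a barrier of 47.0 kcal/mol. This barrier lies inside the span in which eight of ten of the card's barriers lie. The estimate came out 2.5 kcal/mol too low, a miss larger than the card's mean error of 1.7 kcal/mol. At the saddle point, C6-C3: between 1.70 Å and 1.78 Å in eight of ten of the card's reactions, 1.75 Å in their median, which is the estimate, 1.79 Å in the calculation, 0.04 Å apart; C5-O2: between 2.17 Å and 2.25 Å in eight of ten of the card's reactions, 2.22 Å in their median, which is the estimate, 2.17 Å in the calculation, 0.05 Å apart. As judged by how far its bonds have changed, the saddle point is central.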